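The forecaster could see the drawn structures, the list of bonds that change, and the method and medium that were to be used; no energy, length or bond order was available to it. The reactant `[H]/N=[CH:2]\[CH2:1][C:4](=O)[OH:7]` carries an imine carbon, C2, joined through the methylene carbon C1 to the carboxyl carbon C4, and C4 bears the hydroxyl oxygen O7. The products are `O=[C:4]=[CH2:1]` and `[H]/N=[CH:2]\[OH:7]`. Reading one side against the other gives the changes. C2-O7 forms. C1-C2 breaks. C4-O7 breaks. The hydroxyl group therefore moves from the carboxyl carbon to the imine carbon while the carbon chain is cut next to the methylene group. The reacting atoms C1, C2, O7 and C4 form a ring of four atoms at the transition state, and the imine nitrogen with its hydrogen stays outside that ring.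

From this the forecaster reasoned toward a barrier. It reasoned that a shift of oxygen through so tight a ring would be geometrically awkward and electronically poorly matched, since no wider ring was thought to be available for passing the electrons round. The forecaster argued that two strong single bonds would have to be largely broken inside that ring. The imine group and the carbonyl oxygen on C4 were expected to give only limited help. The forecaster concluded that the barrier should lie in the range it associated with forbidden four-centre fragmentations. On the geometry, the forecaster judged the two fragments to be less stable than the intact acid. It inferred that the transition state should therefore lie far along the path, toward the product side. The forecaster expected C4-O7 to be already much stretched there, and it expected C2-O7 to be still rather long.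

The geometry comes first. In the optimised reactant the hydroxyl group is held by C4-O7 measuring 1.34 Å at the reactant end of the path, and the chain by C1-C2 measuring 1.52 Å. The optimised saddle point shows C2-O7 measuring 1.79 Å at the transition state; the same contact ends as C2-O7 measuring 1.35 Å at the product end of the path. For the new bond, the blind forecast of 1.90 Å for C2-O7 at the transition state came out 0.11 Å too long, which counts as a hit. The bond that releases the hydroxyl group appears at the saddle point as C4-O7 measuring 1.60 Å. The forecast of 1.85 Å for C4-O7 came out 0.25 Å too long. The third contact of the ring, the one that cuts the chain, is found as C1-C2 measuring 2.38 Å.

Lengths alone do not say how far each bond has come, and bond orders are the next quantity to consult. A word on definitions: charges are IAO charges and bond orders are Wiberg bond orders in the IAO basis, at B3LYP-D3(BJ)/def2-SVP. The ring at the saddle point holds a bond order of 0.45 for C2-O7 at the transition state, a bond order of 0.23 for C1-C2 and a bond order of 0.63 for C4-O7. The bond between the methylene carbon and the carboxyl carbon has a bond order of 1.39 for C1-C4. Set against its two end points, C1-C2 has made 76% of its change in bond order. For the two bonds to oxygen, C2-O7 has made 41% of its change in bond order, and C4-O7 has made 43% of its change in bond order. Over the whole ring, the three forming and breaking bonds have made 53% of their change in bond order on average. Where on the path does the saddle point then stand? The blind forecast that the transition state would be late does not hold: this is a central transition state.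

The charges of the two carbon atoms that part can be followed along the same path. C1 goes from a charge of -0.33 e on C1 at the reactant end of the path to a charge of -0.48 e on C1 at the transition state. C2 goes from a charge of 0.04 e on C2 at the reactant end of the path to a charge of 0.19 e on C2 at the transition state.

What remains is the height of the saddle point. The convention is as follows: unless something else is named, an energy here is an electronic energy at ωB97M-V/def2-TZVP on geometries from B3LYP-D3(BJ)/def2-SVP in the gas phase, and a barrier is counted from the minimum at the reactant end of the path. The products end lies at a reaction energy in electronic energy between the minima at the two ends of the path at ωB97M-V/def2-TZVP//B3LYP-D3(BJ)/def2-SVP in the gas phase that comes to 30.9 kcal/mol. The climb from the acid to the four-membered ring comes out as an 83.4 kcal/mol barrier in electronic energy above the minimum at the reactant end of the path at ωB97M-V/def2-TZVP//B3LYP-D3(BJ)/def2-SVP in the gas phase. On this energy, the blind forecast of 60.0 kcal/mol for the barrier in electronic energy above the minimum at the reactant end of the path at ωB97M-V/def2-TZVP//B3LYP-D3(BJ)/def2-SVP in the gas phase came out 23.4 kcal/mol too low.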